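The question is how high the barrier is for the step that joins `[CH2:6]=[NH+:8][CH-:2]N` and `C[CH3:5]` into `CCC(N)NC`, and how far that number differs from level to level for the same saddle point.

Two bonds have to be made, C2-C5 and C6-H5, and one has to be broken, C5-H5. In `N[CH-:2][NH+:8]=[CH2:6]` the nitrogen N8 stands between C2 and C6. C2 carries the amino group and the negative formal charge, N8 carries the positive one, and C6 is a methylene end doubly bonded to N8. In ethane, C5 is one of the two carbons and H5 is one of its hydrogens. H5 has to pass from C5 to C6, and C5 itself ends up on C2. C6-N8 drops to a single bond. The product is neutral: C2 bears the amino group, an ethyl group and N8, and C6 has become a methyl group on N8.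

At the saddle point the reacting atoms C2, C5, H5, C6 and N8 form a ring of five atoms. This saddle point and the minima on both sides were optimised at B3LYP-D3(BJ)/def2-SVP in the gas phase, and every other level is a single point on those geometries. How high is the barrier at the geometry's own level? Energies are given in electronic energy at B3LYP-D3(BJ)/def2-SVP in the gas phase, unless something else is named, and a barrier is counted from the separated molecules. For this step the calculation arrives at a 28.2 kcal/mol barrier in electronic energy above the separated molecules at B3LYP-D3(BJ)/def2-SVP in the gas phase.

What part does the dispersion term play in that number? At B3LYP-D3(BJ)/def2-SVP, in electronic energy, the D3(BJ) dispersion term lowers the barrier, counted from the separated molecules, by 4.3 kcal/mol. The next level leaves that term out. Its single point yields a 32.5 kcal/mol barrier in electronic energy above the separated molecules at B3LYP/def2-SVP//B3LYP-D3(BJ)/def2-SVP in the gas phase.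

What do M06-2X/def2-TZVP and ωB97M-V/def2-TZVP give for this saddle point? These two differ from the geometry's own level in functional and in basis set alike. The former yields a 32.7 kcal/mol barrier in electronic energy above the separated molecules at M06-2X/def2-TZVP//B3LYP-D3(BJ)/def2-SVP in the gas phase. Set against B3LYP-D3(BJ)/def2-SVP, M06-2X/def2-TZVP//B3LYP-D3(BJ)/def2-SVP raises the barrier, counted from the separated molecules, by 4.5 kcal/mol, both in electronic energy in the gas phase. The latter yields a 31.4 kcal/mol barrier in electronic energy above the separated molecules at ωB97M-V/def2-TZVP//B3LYP-D3(BJ)/def2-SVP in the gas phase. Set against B3LYP-D3(BJ)/def2-SVP, ωB97M-V/def2-TZVP//B3LYP-D3(BJ)/def2-SVP raises the barrier, counted from the separated molecules, by 3.3 kcal/mol, both in electronic energy in the gas phase.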